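Notes to self on the cycloaddition `CC[C:7](C)=[N+:9]=[N-:5].CS[CH:2]=[CH2:1]>>CC[C@@:7]1(C)[N:9]=[N:5][C@@H:2](SC)[CH2:1]1`. Start with what sits where. In `CC[C:7](C)=[N+:9]=[N-:5]` the carbon C7 carries a methyl and an ethyl group and is joined to N9, which is joined to the end nitrogen N5. In `CS[CH:2]=[CH2:1]` the carbon C2 carries the methylthio group, and C1 is the plain methylene end. Two new bonds are drawn in the product `CC[C@@:7]1(C)[N:9]=[N:5][C@@H:2](SC)[CH2:1]1`: C7-C1 forms and N5-C2 forms. That closes a ring of five atoms, with the methylthio group on the carbon next to nitrogen and a carbon bearing four carbon or nitrogen neighbours at the other side.

Now the blind reasoning, from the structures alone. The forecaster reasoned that the two alkyl groups on the dipole carbon make it a nucleophilic partner. It reasoned that the sulfur lone pair pushes density into the alkene as well, so both partners would be rich in electrons and the pairing should be a mismatch. The forecaster expected the fully substituted carbon to add to the cost, and it thought that the sulfur would give up some conjugation with the alkene on the way. For the reaction energy the forecaster argued that two pi bonds would be traded for two sigma bonds. It expected the substitution at the dipole carbon and the lost stabilisation of the diazo group to take something away from the release.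

Convention for the energies: the level is ωB97M-V/def2-TZVP//B3LYP-D3(BJ)/def2-SVP in the gas phase and the energies are given in electronic energy, unless something else is named; a barrier is counted from the separated molecules. For this saddle point the calculation finds a barrier in electronic energy above the separated molecules at ωB97M-V/def2-TZVP//B3LYP-D3(BJ)/def2-SVP in the gas phase that comes to 9.7 kcal/mol. On the barrier, the blind forecast of 17.0 kcal/mol for the barrier in electronic energy above the separated molecules at ωB97M-V/def2-TZVP//B3LYP-D3(BJ)/def2-SVP in the gas phase lies 7.3 kcal/mol over the calculated value. The product side comes with a reaction energy of -43.8 kcal/mol in electronic energy between the separate, relaxed molecules of the two sides at ωB97M-V/def2-TZVP//B3LYP-D3(BJ)/def2-SVP in the gas phase. The blind forecast of -28.0 kcal/mol for the reaction energy in electronic energy between the separate, relaxed molecules of the two sides at ωB97M-V/def2-TZVP//B3LYP-D3(BJ)/def2-SVP in the gas phase lies 15.8 kcal/mol over the calculated value.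

Same geometries, other levels: keeping the structures of the saddle point and of the minima on both sides as B3LYP-D3(BJ)/def2-SVP gave them, the barrier in electronic energy above the separated molecules in the gas phase is 5.7 kcal/mol at B3LYP-D3(BJ)/def2-SVP, 14.2 kcal/mol at B3LYP/6-31G(d), 9.0 kcal/mol at ωB97X-D/def2-SVP, 12.0 kcal/mol at ωB97X-D/def2-TZVP and 9.7 kcal/mol at ωB97M-V/def2-TZVP. Written as shifts, set against B3LYP-D3(BJ)/def2-SVP, B3LYP/6-31G(d)//B3LYP-D3(BJ)/def2-SVP raises the barrier, counted from the separated molecules, by 8.5 kcal/mol, both in electronic energy in the gas phase. Likewise, set against B3LYP-D3(BJ)/def2-SVP, ωB97X-D/def2-SVP//B3LYP-D3(BJ)/def2-SVP raises the barrier, counted from the separated molecules, by 3.3 kcal/mol, both in electronic energy in the gas phase. With the triple-zeta basis, set against B3LYP-D3(BJ)/def2-SVP, ωB97X-D/def2-TZVP//B3LYP-D3(BJ)/def2-SVP raises the barrier, counted from the separated molecules, by 6.2 kcal/mol, both in electronic energy in the gas phase.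

Solvent models come at the end. For acetonitrile, going from the gas phase to a conductor-like polarizable continuum model of acetonitrile at B3LYP-D3(BJ)/def2-SVP, in electronic energy, raises the barrier, counted from the separated molecules, by 1.3 kcal/mol, and going from the gas phase to the SMD (solvation model based on density) continuum model of acetonitrile at B3LYP-D3(BJ)/def2-SVP, in electronic energy, moves the barrier, counted from the separated molecules, by 0.9 kcal/mol, which counts as about the same. For toluene, going from the gas phase to a conductor-like polarizable continuum model of toluene at B3LYP-D3(BJ)/def2-SVP, in electronic energy, moves the barrier, counted from the separated molecules, by 0.8 kcal/mol, which counts as about the same, and going from the gas phase to the SMD (solvation model based on density) continuum model of toluene at B3LYP-D3(BJ)/def2-SVP, in electronic energy, moves the barrier, counted from the separated molecules, by 0.6 kcal/mol, which counts as about the same.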